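The drawing shows a six-membered lactone, `C[C@@H:5]1[O:3][C:9](=O)[CH2:8][CH:4]=[C:1]1Cc1ccccc1`. Around the ring, C5 carries a methyl group and a hydrogen and is bonded to the ring oxygen O3. O3 is bonded to the carbonyl carbon C9, and C9 to the methylene carbon C8. C8 is bonded to the alkene carbon C4, and C4 is double-bonded to C1, which carries the benzyl group and closes the ring back to C5. The second path starts from the same ring, drawn with the other handedness at C5 as `C[C@H]1OC(=O)CC=C1Cc1ccccc1`. The two drawings are mirror images, and either enantiomer can take either path.

Two bonds break: C8-C9 and C5-O3. O3 and C9 leave as carbon dioxide, and O3-C9 gains double-bond character. C4-C1 drops to a single bond. C8-C4 rises to a double bond, and C1-C5 rises to a double bond. The bonds that change are the same on both paths, which therefore go by the name of the alkene they leave behind. Written out with labels, the Z-alkene path is `C[C@@H:5]1[O:3][C:9](=O)[CH2:8][CH:4]=[C:1]1Cc1ccccc1>>C/[CH:5]=[C:1](/Cc1ccccc1)[CH:4]=[CH2:8].O=[C:9]=[O:3]` and the E-alkene path is `C[C@H:5]1[O:3][C:9](=O)[CH2:8][CH:4]=[C:1]1Cc1ccccc1>>C/[CH:5]=[C:1](\Cc1ccccc1)[CH:4]=[CH2:8].O=[C:9]=[O:3]`.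

From the structures one would expect the paths to differ in how the methyl on C5 meets the benzyl group on C1. The forecaster reasoned that a methyl lying near the plane of the ring alkene would point toward the benzyl group and would end up cis to it on the E-alkene path. The forecaster reasoned that a methyl lying away from that plane would avoid the benzyl group and would end up cis to C4 on the Z-alkene path. The forecaster mistakenly thought that the Z-alkene transition state would bring the methyl against only the hydrogen on C4 (the ring holds that hydrogen pointing outward, and the methyl turns inward toward the C8 methylene), whereas the forecaster thought that the E-alkene one would keep the methyl against the benzyl methylene. The forecaster assumed that the leaving carbon dioxide and the developing diene would not tell the two paths apart. The forecaster expected that the Z-alkene transition state would lie below the other, by the amount of one contact between a methyl and a methylene.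

The level is ωB97M-V/def2-TZVP//B3LYP-D3(BJ)/def2-SVP in the gas phase and the energies are given in electronic energy, unless something else is named; a barrier is counted from the reactant at its lowest located minimum. On the order of the two barriers, the blind forecast that the Z-alkene path would have the lower barrier does not hold: the barrier in electronic energy above the reactant at its lowest located minimum at ωB97M-V/def2-TZVP//B3LYP-D3(BJ)/def2-SVP in the gas phase on the Z-alkene path, 51.0 kcal/mol, is higher than that on the E-alkene path, 42.5 kcal/mol. The blind forecast of 1.5 kcal/mol for the gap by which the Z-alkene path would lie below the other, both barriers taken in electronic energy above the reactant at its lowest located minimum at ωB97M-V/def2-TZVP//B3LYP-D3(BJ)/def2-SVP in the gas phase, came out 10.0 kcal/mol too large.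

Now each transition state in turn. Following the E-alkene path to its saddle point, one meets C8-C9 at 1.74 Å and C5-O3 at 2.24 Å at the E-alkene transition state. On the other path one meets C8-C9 at 1.79 Å and C5-O3 at 2.26 Å at the Z-alkene transition state. With both saddle points in view, the E-alkene path is favoured over the Z-alkene path, of the paths computed. The barrier in electronic energy above the reactant at its lowest located minimum at ωB97M-V/def2-TZVP//B3LYP-D3(BJ)/def2-SVP in the gas phase of the Z-alkene path lies 8.5 kcal/mol above that of the E-alkene path.

What do the two saddle points look like side by side? To say how far each bond has come, note that the bond orders are of Wiberg's kind, in the IAO basis, at B3LYP-D3(BJ)/def2-SVP. At the E-alkene transition state, C8-C9 is less advanced than C5-O3, and C5-O3 is further along than C8-C9 at the Z-alkene transition state. The transition state is central in both paths. The two paths are about the same in the C5-O3 distance and the mean share of their change in bond order that the two breaking bonds have made, all at the transition state.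

Where the two structures part is the carbon-carbon bond to C9: C8-C9 at the Z-alkene transition state, 1.79 Å, is longer than that bond at the E-alkene transition state, 1.74 Å. For the balance of the two breaking bonds, the synchronicity at the Z-alkene transition state, 0.69, is larger than that at the E-alkene transition state, 0.62.

What of the two dienes once carbon dioxide has left? The reaction energy in electronic energy between the separate, relaxed molecules of the two sides at ωB97M-V/def2-TZVP//B3LYP-D3(BJ)/def2-SVP in the gas phase on the E-alkene path, 5.0 kcal/mol, and that on the Z-alkene path, 5.7 kcal/mol, are about the same.

A further pair of barriers stands beside these: the barrier in electronic energy above the reactant at its lowest located minimum at B3LYP-D3(BJ)/def2-SVP in the gas phase on the Z-alkene path, 44.2 kcal/mol, is higher than that on the E-alkene path, 36.0 kcal/mol.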